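The reacting atoms and the groups beside them can be read from the reaction as drawn, `C1CC1[N+:3](=[CH2:2])[O-:7].C/[CH:4]=[N:8]/C>>C[C@@H:4]1[O:7][N:3](C2CC2)[CH2:2][N:8]1C`. As drawn, from left to right, this step is a 1,3-dipolar cycloaddition of a nitrone to an imine. In the nitrone, N3 carries the formal positive charge and a cyclopropyl group, and it is doubly bonded to the methylene carbon C2, which bears two hydrogens and no substituent. O7, singly bonded to N3, carries the formal negative charge. In the imine, C4 bears a methyl group and one hydrogen, N8 bears a methyl group, and these two atoms share a double bond. Between the two molecules, C2-N8 forms and O7-C4 forms. In the same step, C2-N3 drops to a single bond and N8-C4 drops to a single bond. The product is a neutral five-membered ring in the sequence C4, O7, N3, C2, N8, with no formal charges. C4 is a stereocentre in the product, drawn with one configuration and bonded to O7, N8, its methyl group and its hydrogen. The saddle point is exo, with the reacting atoms in a ring of five atoms. One level serves throughout, B3LYP-D3(BJ)/def2-SVP, and the energies are electronic; barriers are heights above the separated molecules; every structure stays as optimised in the gas phase; a solvent model changes the energy alone. This step's barrier is 7.1 kcal/mol in the gas phase and 8.6 kcal/mol in a conductor-like polarizable continuum model of toluene: a change of +1.5 kcal/mol. Taking the 63 counted steps of the class together, a median shift of +1.9 kcal/mol is found, and a span of +1.2 kcal/mol to +2.5 kcal/mol for eight of ten; this step is one of the counted; it lies within that span. Should a further step of the class come up, the estimate of the barrier in the conductor-like model of toluene is the value in the gas phase plus 1.9 kcal/mol; that estimate has a margin of 0.7 kcal/mol, the farthest that the span runs from its median; the margin is as wide as the shift scatters in the class and says nothing of a model's accuracy. Carried out on this step, the rule gives 7.1 kcal/mol plus 1.9 kcal/mol, that is 9.0 kcal/mol, and the calculation in the conductor-like model of toluene has 8.6 kcal/mol, a distance of 0.4 kcal/mol, inside the margin; without the 1.9 kcal/mol of the rule the gap is 1.5 kcal/mol.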